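`C[N:1]1[C:2](=[O:10])[C:7](=[O:3])[CH:4]=[C:6]1c1ccc(Cl)cc1`

Start with what the drawing puts on the reacting atoms, a methyl group on N1 and a chlorophenyl ring on C6: `C[N:1]1[C:2](=[O:10])[C:7](=[O:3])[CH:4]=[C:6]1c1ccc(Cl)cc1>>C/[N:1]=[C:6](\c1ccc(Cl)cc1)[CH:4]=[C:7]=[O:3].[C-:2]#[O+:10]`. As drawn, from left to right, this step is a loss of carbon monoxide from a pyrrole-2,3-dione to an imidoylketene. What do you have on the left? A five-membered ring of one nitrogen and four carbons. Walk round it with me. N1 carries the methyl group and is bonded to C2 and C6. C2 carries O10 as a carbonyl group, and C7 carries O3 as another carbonyl group. The two carbonyl carbons are bonded to each other, through C2-C7. C4 carries one hydrogen and is double-bonded to C6. C6 carries the phenyl ring, with chlorine para to the point of attachment, and it is bonded to N1 as well.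

What stands on the right? Two molecules, the imidoylketene `C/[N:1]=[C:6](/[CH:4]=[C:7]=[O:3])c1ccc(Cl)cc1` and carbon monoxide, `[C-]#[O+]`. One molecule goes in, and you get two out. In the open chain the methyl group stays on N1, the chlorophenyl ring stays on C6, and C4 keeps its hydrogen.

Which bonds have to go? Two break, N1-C2 and C2-C7. These are the two bonds that hold C2 in the ring, so C2 leaves with O10 as carbon monoxide. Look at their ends: N1-C2 joins the nitrogen that bears the methyl group to a carbonyl carbon, and C2-C7 joins two carbonyl carbons. No new bond joins atoms that were apart on the left.

What happens to the bonds that remain? Read them off the two sides. C2-O10, a double bond on the left, becomes the triple bond of carbon monoxide. N1-C6 rises to a double bond. C4-C6 drops to a single bond. C7-C4 rises to a double bond. The C7-O3 double bond is drawn on both sides, so C7 ends with double bonds to C4 and to O3. Where, between these two ends, does the saddle point lie?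

A bond's progress is the share made of its change in Wiberg bond order from end to end of the path; the energies, electronic, in the gas phase, at B3LYP-D3(BJ)/def2-SVP, count from the minimum at the reactant end of the path. This step's barrier is 45.3 kcal/mol and its reaction energy +38.0 kcal/mol. The saddle point in numbers: N1-C2 2.08 Å (bond order 0.32) and C2-C7 2.29 Å (bond order 0.23). There the two breaking bonds have come 73% of their way on the mean; in its class, 49 steps computed alike, the median is 75% and eight of ten lie between 71% and 78%: this step lies inside that span. Cut in two at their median reaction energy, +39.7 kcal/mol, these steps part so: the less uphill half has its saddle points at a median of 73%, the other half at 75%: in this class the bonds have come less far at the saddle points of the less uphill steps; this step is of the less uphill half. Three classes, computed alike and ordered by their median reaction energies, each with that median and, behind it, the median of how far the bonds have come at its saddle points: a Curtius rearrangement, 165 steps: -47.7 kcal/mol, 35%; a 1,3-dipolar cycloaddition of an azide to an alkene, 434 steps: -21.0 kcal/mol, 35%; this step's class, 49 steps: +39.7 kcal/mol, 75%. A next step of this step's class has 4 points to allow for around the class's median: eight of ten or more of its steps keep within that; less far the less uphill that next step is. B3LYP-D3(BJ)/def2-SVP puts this step's reaction energy too high: on the same geometries ωB97M-V/def2-TZVP gives +28.7 kcal/mol. At ωB97M-V/def2-TZVP the median reaction energy for this step's class would be about +31 kcal/mol in place of +39.7 kcal/mol. At ωB97M-V/def2-TZVP the median reaction energy for the Curtius rearrangement would be about -56 kcal/mol in place of -47.7 kcal/mol.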